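On the left stands one molecule, `C[C:4](=[O:1])[O:2][C:7](C)([CH3:9])C=O`, an acetate ester of a tertiary carbon. That carbon, C7, bears the ester oxygen O2, two methyl groups and a formyl group, and it carries no hydrogen of its own. One of the two methyl groups is the reacting one: its carbon is C9, and H9 is one of its three hydrogens. On the other side of O2 stands C4, which bears the carbonyl oxygen O1 and a methyl group of its own. The whole step, with its labels, is `C[C:4](=[O:1])[O:2][C@:7](C)(C=O)[CH3:9]>>C[C:4]([OH:1])=[O:2].C[C:7](C=O)=[CH2:9]`.

The step drawn here, read from left to right, is an ester pyrolysis (syn elimination of an acid from a carboxylic or carbonic ester).

Two bonds break and one forms. The C7-O2 bond breaks, which parts the acid half of the ester from the carbon skeleton that bears the formyl group. The H9-C9 bond breaks too, and H9 is bound to the carbonyl oxygen through the new H9-O1 bond. The C9-C7 bond rises to a double bond. At C4, the O2-C4 bond rises to a double bond and the C4-O1 bond drops to a single bond. The two oxygens on C4 thus trade roles: in the acetic acid that results, `C[C:4](=[O:2])[OH:1]`, O1 is the hydroxyl oxygen and O2 the carbonyl oxygen. The other product, `[CH2:9]=[C:7](C)C=O`, is an aldehyde with a methylene end at C9. The formyl group and the second methyl group on C7 stay in place, as does the methyl group on C4, and no bond of theirs is among those that change. At the saddle point the reacting atoms H9, O1, C4, O2, C7 and C9 form a ring of six atoms, with the carbonyl of the formyl group s-cis to the forming C9-C7 double bond.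

B3LYP-D3(BJ)/def2-SVP, gas phase, for energies, geometries and harmonic frequencies alike; in this class one molecule passes through the saddle point, and both barriers count from the reactant at its lowest located minimum. The energy that vibrations keep at absolute zero, the zero-point energy, differs between starting point and saddle point: that difference is added. The barrier goes from 43.2 kcal/mol in electronic energy to 38.9 kcal/mol with zero-point energy: by -4.3 kcal/mol. In the 208 reactions counted for this class the median correction is -4.7 kcal/mol, four in five from -5.1 kcal/mol to -4.2 kcal/mol. What to try on a further reaction of the class: take off 4.7 kcal/mol, allow a margin of 0.5 kcal/mol; at least four cases in five stayed inside that. Here: 38.5 kcal/mol with the median correction, 38.9 kcal/mol by the calculation: 0.4 kcal/mol apart, inside the margin.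

How often such an estimate holds was counted on some computed cases of the class; for further cases it may hold less often.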